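`N#C/[CH:2]=[CH:1]\[CH:7]=[CH2:3].N#C[C:4]#[C:9]C#N`

Which bonds have to be made and broken between C1, C2, C3, C4, C7 and C9? Read them off the reaction as drawn: `N#C/[CH:2]=[CH:1]\[CH:7]=[CH2:3].N#C[C:4]#[C:9]C#N>>N#C[C@@H:2]1[CH:1]=[CH:7][CH2:3][C:4](C#N)=[C:9]1C#N`. The step drawn here, read from left to right, is a Diels-Alder reaction with an alkyne as the dienophile.

Take the left-hand side, one molecule at a time. What is the diene? It is an open chain of the four carbons C2, C1, C7 and C3, with double bonds at C1-C2 and C3-C7, joined by the single bond C1-C7. Now look at its ends. C3 is a methylene end with two hydrogens and no substituent, while C2 carries one hydrogen and a cyano group. C1 and C7 carry one hydrogen each. And the alkyne? It has the two carbons C4 and C9 joined by a triple bond, and each of them carries a cyano group.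

Now the changes. Two new bonds form: C3-C4 joins the methylene end to one alkyne carbon, and C2-C9 joins the cyano-bearing end of the diene to the other. Does any bond break outright? No: the remaining four bonds keep their atoms and change order. In the diene, C3-C7 drops to a single bond, C1-C2 drops to a single bond, and C1-C7 rises to a double bond. In the alkyne, C4-C9 goes from a triple to a double bond. At the saddle point the reacting atoms form a ring of six atoms.

What is new in the product? It holds a six-membered carbon ring. C2 is now a stereocentre bearing its hydrogen and its cyano group, C3 is a ring methylene group, and C4 and C9 each bear a cyano group on a ring double bond.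

Barriers from the separated molecules, in electronic energy, in the gas phase, on geometries optimised at B3LYP-D3(BJ)/def2-SVP. Between B3LYP-D3(BJ)/def2-SVP and B3LYP-D3(BJ)/def2-TZVP this step's barrier moves by +1.9 kcal/mol: from 17.6 kcal/mol to 19.5 kcal/mol. Among the 78 steps of its class computed alike the median move is +2.5 kcal/mol; between +1.6 kcal/mol and +3.1 kcal/mol lie eight of ten: this step lies inside that span. What to allow for on a next step of this class computed alike: 0.9 kcal/mol around the barrier at B3LYP-D3(BJ)/def2-SVP with the class's median added, as in eight of ten or more of these steps. On this step itself 17.6 kcal/mol with the median added gives 20.1 kcal/mol, 0.6 kcal/mol from the 19.5 kcal/mol at B3LYP-D3(BJ)/def2-TZVP: within that allowance.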